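Before anything is believed, the structures: `CC(=O)Oc1cccc([C:8]#[N+:9][S-:6])c1.Br[C:4]#[CH:3]>>CC(=O)Oc1cccc(-[c:8]2[n:9][s:6][cH:3][c:4]2Br)c1`.

The forecaster thought first of the five-membered ring that these two molecules should close. The step drawn here, read from left to right, is a 1,3-dipolar cycloaddition of a nitrile sulfide to an alkyne. Partner A is `CC(=O)Oc1cccc([C:8]#[N+:9][S-:6])c1`, which bears S6, C8 and N9, and partner B is `[CH:3]#[C:4]Br`, which bears C3 and C4.

What can be read off the drawing alone? The aryl ring with its acetoxy group stands on C8, the bromine stands on C4, and C3 bears a hydrogen. Two bonds form, C8-C4 and S6-C3, and the new ring holds C8, N9, S6, C3 and C4. That much needs no calculation. Three things remain open: how high the barrier stands, how long the two new bonds are at the transition state, and where on the path that transition state lies.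

Take the barrier. The forecaster reasoned that a nitrile sulfide was a reactive dipole with a small gap between its frontier orbitals. It mistook the aryl ring, which is bonded directly to C8, for a remote group, and thought that the ring would damp this reactivity only slightly. The forecaster argued that bringing two molecules together would add a cost in free energy through lost translation and rotation. The forecaster inferred a figure for the barrier in free energy from these considerations.

Take the lengths next. The forecaster reasoned that the sulfur end carried the larger coefficient of the dipole's filled orbital and that sulfur was a large atom. It concluded that S6-C3 should remain long at the transition state. C8-C4 was expected to be the shorter of the two.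

Then the position on the path. The forecaster judged that both distances should still lie above their final values. It assumed that the alkyne would be only slightly bent. The forecaster concluded that the transition state would be early.

Each of these claims needs a number, and the geometry is the plainest place to begin. The optimised saddle point has C8-C4 measuring 2.39 Å at the transition state. The forecast of 2.25 Å for C8-C4 is 0.14 Å shorter than the calculated value and counts as a hit. The other new contact comes out with S6-C3 measuring 2.67 Å. The forecast of 2.50 Å for S6-C3 is 0.17 Å shorter than the calculated value.

What do those distances have to be compared with? The finished ring has C8-C4 measuring 1.45 Å at the product end of the path, along with S6-C3 measuring 1.72 Å.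

A distance alone leaves open how much bond exists, and answering that needs a convention: bond orders are Wiberg bond orders in the IAO basis and charges are IAO charges, at B3LYP-D3(BJ)/def2-SVP. The two new contacts carry a bond order of 0.20 for C8-C4 at the transition state and a bond order of 0.25 for S6-C3. What has become of the two triple bonds of the reactants? The calculation assigns a bond order of 2.20 for C8-N9 at the transition state, and beside it a bond order of 2.59 for C4-C3.

How far has each new bond come on its own scale? C8-C4 has covered 17% of the way to its product bond order, and S6-C3 has covered 20% of the way to its product bond order. On average the two forming bonds stand at 18% of their change in bond order. Set against each other, the two bonds give a synchronicity of 0.91 at the transition state. At the transition state, S6-C3 and C8-C4 are about equally far along. The path has a single stage. As for the place of the saddle point on the path, the blind forecast that the transition state would be early holds: this is an early transition state.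

Has charge passed between the molecules by this point? Partner A has given up 0.11 e of charge at the transition state, and partner B has taken up 0.11 e of charge at the transition state. Which atom of the dipole shows it? S6 has a charge of -0.10 e on S6 at the reactant end of the path, then a charge of 0.05 e on S6 at the transition state. Which pair of frontier orbitals lies closer in energy? Here the gap from the HOMO of partner B to the LUMO of partner A at B3LYP-D3(BJ)/def2-SVP, 5.4 eV, is smaller than the gap from the HOMO of partner A to the LUMO of partner B at B3LYP-D3(BJ)/def2-SVP, 5.7 eV.

Only now does an energy enter the argument, and its terms must be fixed: the level is M06-2X/def2-TZVP//B3LYP-D3(BJ)/def2-SVP in the gas phase and the energies are given in free energy (harmonic, 1 atm), unless something else is named; a barrier is counted from the separated molecules. Does the step as a whole favour the product side? The calculation gives a reaction energy of -67.3 kcal/mol in free energy (harmonic, 1 atm) between the separate, relaxed molecules of the two sides at M06-2X/def2-TZVP//B3LYP-D3(BJ)/def2-SVP in the gas phase.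

What has to be paid on the way there? Both molecules must deform, and the electronic distortion energy of partner B at B3LYP-D3(BJ)/def2-SVP in the gas phase, 10.7 kcal/mol, is smaller than that of partner A, 11.8 kcal/mol. What comes back from the contact of the deformed molecules? The saddle point holds an electronic interaction energy of -14.9 kcal/mol between the two distorted partners at the transition state at B3LYP-D3(BJ)/def2-SVP in the gas phase. Next comes a 7.7 kcal/mol barrier in electronic energy above the separated molecules at B3LYP-D3(BJ)/def2-SVP in the gas phase.

The question posed at the start concerns free energy, and the answer is a 23.4 kcal/mol barrier in free energy (harmonic, 1 atm) above the separated molecules at M06-2X/def2-TZVP//B3LYP-D3(BJ)/def2-SVP in the gas phase. The blind forecast of 22.0 kcal/mol for the barrier in free energy (harmonic, 1 atm) above the separated molecules at M06-2X/def2-TZVP//B3LYP-D3(BJ)/def2-SVP in the gas phase lies 1.4 kcal/mol under the calculated value and counts as a hit.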